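`CO[C:5](=[S:3])[O:4][c:9]1ccc(C2CCC2)cc1`

The bond to be made is C9-S3 and the bond to be broken is C9-O4, in the reaction `CO[C:5](=[S:3])[O:4][c:9]1ccc(C2CCC2)cc1>>CO[C:5]([S:3][c:9]1ccc(C2CCC2)cc1)=[O:4]`. The step drawn here, read from left to right, is a 1,3 shift of an aryl group from oxygen to sulfur in O-aryl thiono compounds. The reactant is a neutral thionocarbonate. Its central carbon C5 carries a double bond to the sulfur S3, a single bond to the oxygen O4 and a single bond to the oxygen of a methoxy group. S3 is terminal, bonded to C5 alone and bearing no formal charge. O4 bridges C5 and C9, and C9 is a carbon of a benzene ring. The two ring carbons next to C9 each bear a hydrogen atom, and the ring carbon opposite C9 carries a cyclobutyl group. The atoms S3, C5, O4 and C9 make up a chain of four atoms, with S3 and C9 at its two ends, and the new bond joins these ends. The product is a thiolcarbonate, an isomer of the reactant. Its new bond C9-S3 makes S3 the bridge between C5 and the benzene ring, and C5-S3 drops to a single bond. O4-C5 rises to a double bond, which leaves O4 terminal, bonded to C5 alone. Both barriers are electronic energies in the gas phase, counted from the reactant at its lowest located minimum, on geometries from B3LYP-D3(BJ)/def2-SVP. Between M06-2X/def2-TZVP and ωB97M-V/def2-TZVP this step's barrier moves by -2.4 kcal/mol: from 48.5 kcal/mol to 46.1 kcal/mol. Computed alike, 253 steps of its class show a median move of -2.6 kcal/mol; the middle eight tenths reach from -2.8 kcal/mol to -2.4 kcal/mol: this step lies at the upper edge of that span. On a next step computed alike the M06-2X/def2-TZVP barrier and the class's median together estimate the barrier that ωB97M-V/def2-TZVP would give, allowance 0.2 kcal/mol: eight of ten or more of the counted steps lay inside. Left as it stands, this step's 48.5 kcal/mol at M06-2X/def2-TZVP lies 2.4 kcal/mol from its barrier at ωB97M-V/def2-TZVP; the class's median added gives a sum of 45.9 kcal/mol, 0.2 kcal/mol away: within the allowance. This step is one of the 253 steps counted.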